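The drawn structures define this case: `O1[C@@H]([C@@H](O)[C@@H]([C@@H](O)[C@@H]1c1cc(Cc2ncc(C[CH:7]=[CH2:6])s2)c(Cl)cc1)O)CO.C1CCCCC1[C:2]#[N+:5][O-:8]>>C1CCC([C:2]2[CH2:6][C@H:7](Cc3sc(Cc4c(Cl)ccc(c4)[C@@H]4O[C@H](CO)[C@@H](O)[C@H](O)[C@H]4O)nc3)[O:8][N:5]=2)CC1`. The substrate holds a six-membered ring with one ring oxygen, three hydroxyl groups and a hydroxymethyl group. That ring is bonded through carbon to a benzene ring bearing a chlorine atom. A methylene group joins the benzene ring to a five-membered ring containing sulfur and nitrogen, and that ring carries a second methylene group bonded to C7. C7 is doubly bonded to the terminal carbon C6. In the cyclohexyl nitrile oxide, the cyclohexyl group stands on C2, C2 is triply bonded to N5, and N5 is bonded to O8. N5 carries the formal positive charge and O8 the formal negative charge. In the product, C6-C2 and C7-O8 are new bonds, C6-C7 becomes single, C2-N5 becomes double, and a five-membered ring has closed. Read left to right, the step is a cycloaddition of a nitrile oxide to a terminal alkene.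

The forecaster had the structures, the bonds that change, the method and the questions, but no number. The forecaster judged the alkene unactivated. The forecaster reasoned that the methylene spacer would leave it with little conjugation to the thiazole. The forecaster argued that the cyclohexyl group would be a weak donor. It concluded that neither partner would give a strong polar push. The forecaster assumed that the reactant side would keep contacts between the partners. It pictured the nitrile oxide oxygen near the sugar hydroxyl groups or the dipole against the aryl rings. It expected those contacts to be partly lost at the transition state, and it reasoned that this loss would raise the barrier. The forecaster expected C6-C2 to be the shorter distance at the transition state because the terminal C6 would meet C2 readily. It reasoned that C7-O8 should stand slightly beyond C6-C2.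

The origin of the coordinates and energies is the neural network potential OrbMol v2. The potential was built to copy ωB97M-V/def2-TZVPD. A small network trained on like steps at the potential's target DFT level corrected geometries and energies alike. Gas-phase electronic energy is meant, counted from the complex of both partners.

The height of the step is the item to take up here. The computation returns a 17.5 kcal/mol barrier. The blind forecast of 16.0 kcal/mol for the barrier lies 1.5 kcal/mol under the calculated value. Next comes a reaction energy of -44.7 kcal/mol, between the path's two minima. A single conformer and arrangement of the partners was followed, and a lower one may exist.

The geometry of the saddle point remains. Bond orders (Wiberg) and charges were taken from GFN2-xTB. Among the bonds present in the reactants, the saddle point shows a bond order of 1.69 for C6-C7 at the transition state, a bond order of 2.11 for C2-N5 and a bond order of 1.32 for N5-O8.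

The new carbon-carbon bond is the next item. The calculation places C6-C2 at 2.14 Å at the saddle point. The guess of 2.23 Å for C6-C2 is 0.09 Å longer than the calculated value. This pair also has a bond order of 0.27 for C6-C2 and C6-C2 at 1.50 Å at the path's end.

The new carbon-oxygen bond remains, with a bond order of 0.17 for C7-O8 in the transition structure and C7-O8 at 1.45 Å at the path's end. The computed structure shows C7-O8 of length 2.35 Å at the transition state. The forecast of 2.42 Å for C7-O8 is 0.07 Å longer than the calculated value. Not drawn is a hydrogen bond at the start and at the transition state, from a hydroxyl hydrogen of the substrate to O8. A hydrogen bond that is not drawn joins a hydroxyl hydrogen to N5 at the end.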